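`O=C(Nc1cc(C(F)(F)F)cc(c1)C(F)(F)F)Nc1cc(ccc1)-c1cn[c:4]2[c:2](cccn12)[NH:5][C:6]([c:7]1cccc[cH:3]1)=[O:1]`

The molecule holds four ring systems. A five-membered ring and a six-membered ring share a carbon-nitrogen edge to give an imidazopyridine, and the bridgehead nitrogen belongs to both rings. The five-membered ring carries a benzene ring through a single carbon-carbon bond. At its meta position that benzene ring bears a urea, whose far nitrogen holds a second benzene ring with two trifluoromethyl groups. On the six-membered ring, C2 stands beside the fusion carbon C4 and carries the amide nitrogen N5. The fourth ring system is a phenyl ring on the carbonyl carbon C6, attached through C7, with C3 as one of its ortho carbons. The full drawing is `O=C(Nc1cc(C(F)(F)F)cc(c1)C(F)(F)F)Nc1cc(ccc1)-c1cn[c:4]2[c:2](cccn12)[NH:5][C:6]([c:7]1cccc[cH:3]1)=[O:1]`.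

The source of energies and coordinates is OrbMol v2, a neural network potential.

Nothing is made or broken here: start and end carry the same drawing, and the motion lies at the bond C6-N5.

The step is a rotation around the carbon-nitrogen bond in an N-aryl amide.

On the carbon side of this bond sit O1 and C7; on the nitrogen side sit C2 and H5. The drawing leaves several matters open. Which neighbour of N5 shares the side of O1 at each end of the motion? How far does the bond stretch on the way? Does N5 stay flat, or does it fold? Does the phenyl ring hold still? How high is the barrier, and how far apart in energy do the two forms lie?

The torsions answer the first question. The side of O1 is held by C2 at the start and by H5 at the end. At the transition state the torsion O1-C6-N5-H5 comes to 71°; it is about 175° at the start and about 15° at the end. The torsion O1-C6-N5-C2 reads -64° in the transition structure, against about 0° at the start and about -155° at the end. At the transition state C2 and H5 straddle the carbonyl plane and lean toward O1.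

The bond itself and its ends come next. At the start C6-N5 is 1.37 Å, at the transition state 1.44 Å, at the end 1.38 Å. At the transition state the angle sum at N5 comes to about 345°; it is 360° at the start and 359° at the end. The departure from flat about C2-N5 runs from about 0° at the start to about 25° at the saddle and to about 10° at the end.

The phenyl ring has its own part in the motion. A turn about C6-C7 comes with the motion. The tilt about C6-C7, counted from flat, reads about 5° at the saddle point, against about 25° at the start and about 45° at the end. C6-C7 is 1.50 Å at the start, 1.49 Å in the transition structure and 1.50 Å at the end.

The energies remain.

The zero is the starting form, in gas-phase electronic energy.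

The motion costs a barrier of 15.0 kcal/mol.

One initial conformer stands behind the barrier.

The end lies 5.5 kcal/mol above the start.

OrbMol v2 imitates ωB97M-V in def2-TZVPD.

The same calculation gives 9.5 kcal/mol for the reverse step.

Only one of the two ways over the top was computed.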